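`C[C@:4]12[CH:8]=[CH:6][C@H:2]([O:3][C:11]1=O)[CH:5]=[C:7]2CO`

Let us start with what sits around the reacting atoms on the board. C4 carries a methyl group and is joined to C11, the carbonyl carbon of the lactone bridge. C2 carries one hydrogen and is joined to the bridge oxygen O3. The hydroxymethyl group stands on C7, right next to C4. We write the reaction out as `C[C@:4]12[CH:8]=[CH:6][C@H:2]([O:3][C:11]1=O)[CH:5]=[C:7]2CO>>C[c:4]1[cH:8][cH:6][cH:2][cH:5][c:7]1CO.O=[C:11]=[O:3]`. The step drawn here, read from left to right, is a retro-Diels-Alder loss of carbon dioxide from the bicyclic adduct of a 2-pyrone and an alkyne. Two bonds break, C4-C11 and C2-O3, and the bridge leaves as carbon dioxide.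

What could we say with no computer at hand? The forecaster reasoned that the six ring carbons should flatten into a benzene ring as both bridge bonds lengthen. The forecaster thought that the transition state should already enjoy part of the delocalization of that ring, and that this should ease the barrier. The forecaster reasoned that the new ring and carbon dioxide should both be much more stable than the bicycle.

Now we want numbers on the board. The level is ωB97M-V/def2-TZVP//B3LYP-D3(BJ)/def2-SVP in the gas phase and the energies are given in electronic energy, unless something else is named; a barrier is counted from the reactant at its lowest located minimum. For this step the calculation finds a barrier in electronic energy above the reactant at its lowest located minimum at ωB97M-V/def2-TZVP//B3LYP-D3(BJ)/def2-SVP in the gas phase that comes to 18.7 kcal/mol. As for the height of the climb, the blind forecast of 23.0 kcal/mol for the barrier in electronic energy above the reactant at its lowest located minimum at ωB97M-V/def2-TZVP//B3LYP-D3(BJ)/def2-SVP in the gas phase was 4.3 kcal/mol too high.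

That was the bare electronic figure, so let us walk through the other kinds of energy one at a time. Next on the board comes a barrier in electronic energy with zero-point energy above the reactant at its lowest located minimum at ωB97M-V/def2-TZVP//B3LYP-D3(BJ)/def2-SVP in the gas phase that comes to 16.8 kcal/mol. Then we write a barrier in enthalpy above the reactant at its lowest located minimum at ωB97M-V/def2-TZVP//B3LYP-D3(BJ)/def2-SVP in the gas phase that comes to 17.0 kcal/mol. The calculation also yields a barrier in free energy (harmonic, 1 atm) above the reactant at its lowest located minimum at ωB97M-V/def2-TZVP//B3LYP-D3(BJ)/def2-SVP in the gas phase that comes to 16.5 kcal/mol. Changing the handling of the soft vibrations brings us to a barrier in free energy (low modes after Grimme, 1 atm) above the reactant at its lowest located minimum at ωB97M-V/def2-TZVP//B3LYP-D3(BJ)/def2-SVP in the gas phase that comes to 16.5 kcal/mol.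

A standard state names the reference concentration of a free energy, and for dissolved species that reference is molar, where a gas refers to a pressure. We can now add a barrier in free energy (harmonic, 1 M) above the reactant at its lowest located minimum at ωB97M-V/def2-TZVP//B3LYP-D3(BJ)/def2-SVP in the gas phase that comes to 16.5 kcal/mol. The last entry in this column is a barrier in free energy (low modes after Grimme, 1 M) above the reactant at its lowest located minimum at ωB97M-V/def2-TZVP//B3LYP-D3(BJ)/def2-SVP in the gas phase that comes to 16.5 kcal/mol.

Now we keep the geometries and change the method. The barrier in electronic energy above the reactant at its lowest located minimum in the gas phase, always with the saddle point and the minima on both sides as optimised at B3LYP-D3(BJ)/def2-SVP, comes to 14.0 kcal/mol at B3LYP-D3(BJ)/def2-SVP, 13.6 kcal/mol at B3LYP/6-31G(d), 17.3 kcal/mol at PBE0-D3(BJ)/def2-SVP, 16.2 kcal/mol at PBE0-D3(BJ)/def2-TZVP and 18.7 kcal/mol at ωB97M-V/def2-TZVP. Each of these can be set against the level at which the geometries were optimised. In electronic energy in the gas phase, the change from B3LYP-D3(BJ)/def2-SVP to B3LYP/6-31G(d)//B3LYP-D3(BJ)/def2-SVP moves the barrier, counted from the reactant at its lowest located minimum, by 0.4 kcal/mol, which counts as about the same. In electronic energy in the gas phase, the change from B3LYP-D3(BJ)/def2-SVP to PBE0-D3(BJ)/def2-SVP//B3LYP-D3(BJ)/def2-SVP raises the barrier, counted from the reactant at its lowest located minimum, by 3.3 kcal/mol. In electronic energy in the gas phase, the change from B3LYP-D3(BJ)/def2-SVP to PBE0-D3(BJ)/def2-TZVP//B3LYP-D3(BJ)/def2-SVP raises the barrier, counted from the reactant at its lowest located minimum, by 2.2 kcal/mol.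

Where does the step lead? The path ends at a reaction energy in electronic energy between the minima at the two ends of the path at ωB97M-V/def2-TZVP//B3LYP-D3(BJ)/def2-SVP in the gas phase that comes to -47.0 kcal/mol. We also have a reaction energy in electronic energy between the minima at the two ends of the path at B3LYP-D3(BJ)/def2-SVP in the gas phase that comes to -53.7 kcal/mol. The separated products give a reaction energy in electronic energy between the separate, relaxed molecules of the two sides at ωB97M-V/def2-TZVP//B3LYP-D3(BJ)/def2-SVP in the gas phase that comes to -42.6 kcal/mol. The blind forecast of -42.0 kcal/mol for the reaction energy in electronic energy between the separate, relaxed molecules of the two sides at ωB97M-V/def2-TZVP//B3LYP-D3(BJ)/def2-SVP in the gas phase was 0.6 kcal/mol too high, which counts as a hit.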